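What can be read off the drawings before any energy is known? The methyl member is `C=[C:9]([C:4](O)=[O:5])[C:6](C)=O`, and the amino member is `C=[C:9]([C:4](O)=[O:5])[C:6](N)=O`. In each, C9 carries a terminal methylene group, the acid carbon C4 and the acyl carbon C6. The acid carbonyl oxygen is O5. The group that varies stands directly on C6, an atom that gives up one bond and takes on another. C6-C9 breaks, C6-O5 forms and C4-O5 drops to a single bond, and the drawn product, `C=[C:9]=[C:4](O)[O:5][C:6](C)=O` for the methyl member, has C9 as the middle carbon of an allene. The reacting atoms C9, C4, O5 and C6 form a ring of four atoms at the transition state.

What would one expect from this alone? The forecaster pictured C6 as an acyl carbon attacked by the oxygen while its old bond to carbon stretches. It reasoned that the lone pair of the amino group would feed into the neighbouring carbonyl and should leave C6 a poorer electrophile. The forecaster argued that this conjugation would have to be partly given up on the way to the saddle point. The methyl group was thought to offer only mild donation. The forecaster expected the methyl member to have the lower barrier, with a gap of several units between the two.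

A convention is needed before any energy: what follows is electronic energy at ωB97M-V/def2-TZVP on geometries from B3LYP-D3(BJ)/def2-SVP in the gas phase wherever nothing else is named, with each barrier counted from the minimum at the reactant end of the path. On the ranking, the blind forecast that the methyl member would have the lower barrier holds: the barrier in electronic energy above the minimum at the reactant end of the path at ωB97M-V/def2-TZVP//B3LYP-D3(BJ)/def2-SVP in the gas phase for the amino member, 81.9 kcal/mol, is higher than that for the methyl member, 65.6 kcal/mol. How wide is the separation? In the calculation the barrier in electronic energy above the minimum at the reactant end of the path at ωB97M-V/def2-TZVP//B3LYP-D3(BJ)/def2-SVP in the gas phase of the amino member lies 16.3 kcal/mol above that of the methyl member. As to its size, the blind forecast of 4.0 kcal/mol for the gap by which the methyl member would lie below the other, both barriers taken in electronic energy above the minimum at the reactant end of the path at ωB97M-V/def2-TZVP//B3LYP-D3(BJ)/def2-SVP in the gas phase, came out 12.3 kcal/mol too small.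

Where does each step end? The end points show that the reaction energy in electronic energy between the minima at the two ends of the path at ωB97M-V/def2-TZVP//B3LYP-D3(BJ)/def2-SVP in the gas phase for the amino member, 47.2 kcal/mol, is higher than that for the methyl member, 40.7 kcal/mol. On the position of the saddle point along the path, the transition state is late in both members.

What do the two saddle points look like? The changed group stands on C6, and the bond to ask about next is C6-O5. The optimised structure has lengths of 1.66 Å for C6-O5 and 2.12 Å for C6-C9 at the transition state of the methyl member. Its counterpart shows lengths of 1.69 Å for C6-O5 and 2.14 Å for C6-C9 at the transition state of the amino member. Beyond that, the two members are about the same in the C6-C9 distance and the charge on O5, all at the transition state.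

What remains is how charge is spread over the reacting atoms, and for that a definition is due: bond orders are Wiberg bond orders in the IAO basis and charges are IAO charges, at B3LYP-D3(BJ)/def2-SVP. At the migrating carbon, the charge on C6 at the transition state of the methyl member, 0.48 e, is more negative than that at the transition state of the amino member, 0.54 e. At the carbon it leaves, the charge on C9 at the transition state of the amino member, -0.30 e, is more negative than that at the transition state of the methyl member, -0.24 e. Does the charge on C9 go along with the barrier here? In this pair the lower barrier in electronic energy above the minimum at the reactant end of the path at ωB97M-V/def2-TZVP//B3LYP-D3(BJ)/def2-SVP in the gas phase goes with the less negative charge on C9 at the transition state.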